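The forecaster in this case had the drawn structures of both sides, the list of bonds that change, the level of theory and the medium; it had no computed energy, length or bond order to work from. The step as drawn is `COc1ccc([C:3]2=[C:8](C(F)(F)F)[CH2:7][C:2](=[O:1])[CH2:6]2)cc1>>COc1ccc([C:3]([C:8](C(F)(F)F)=[CH2:7])=[CH2:6])cc1.[C-:2]#[O+:1]`. The step drawn here, read from left to right, is a cheletropic loss of carbon monoxide from a cyclic ketone to a diene.

The reactant is a five-membered ring made of C2, C3, C6, C7 and C8. C2 carries the carbonyl oxygen O1 and stands between the two methylene carbons C6 and C7, while the ring double bond joins C3 to C8. C3 bears the methoxyphenyl group and C8 bears the trifluoromethyl group. On the right stand the open-chain diene `[CH2:6]=[C:3]([C:8](=[CH2:7])C(F)(F)F)c1ccc(OC)cc1` and carbon monoxide `[C-:2]#[O+:1]`. Reading across the arrow, C7-C2 and C6-C2 break, so C2 leaves the ring together with O1. C3-C6 and C7-C8 rise to double bonds, C8-C3 drops to a single bond, and C2-O1 rises to a triple bond. The structures leave open how high the climb is, how far each bond has come at the saddle point, and whether the two ends of the ring differ there.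

The forecaster reasoned that breaking two sigma bonds would be costly. It reasoned that the payment from the new pi bonds and the carbon-oxygen triple bond would arrive only late in the motion. The forecaster concluded that the barrier would carry that cost. The forecaster expected the methoxyaryl group on C3 to conjugate with the developing C3-C6 double bond and to stabilise the incipient diene. The forecaster thought that the trifluoromethyl group on C8 would withdraw electron density and make the C7-C8 pi bond less willing to form. It inferred that cleavage should run further on the aryl side, with C6-C2 stretched slightly beyond C7-C2. The forecaster judged that the energy balance of the step would put the transition state in the middle of the path.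

The energies come next. What follows is electronic energy at ωB97M-V/def2-TZVP on geometries from B3LYP-D3(BJ)/def2-SVP in the gas phase wherever nothing else is named, with each barrier counted from the reactant at its lowest located minimum. The calculation assigns the loss of carbon monoxide from `COc1ccc(C2=C(C(F)(F)F)CC(=O)C2)cc1` a barrier in electronic energy above the reactant at its lowest located minimum at ωB97M-V/def2-TZVP//B3LYP-D3(BJ)/def2-SVP in the gas phase that comes to 57.4 kcal/mol. The blind forecast of 46.0 kcal/mol for the barrier in electronic energy above the reactant at its lowest located minimum at ωB97M-V/def2-TZVP//B3LYP-D3(BJ)/def2-SVP in the gas phase lies 11.4 kcal/mol under the calculated value. Between the two sides of the arrow, the computed balance is a 26.4 kcal/mol reaction energy in electronic energy between the separate, relaxed molecules of the two sides at ωB97M-V/def2-TZVP//B3LYP-D3(BJ)/def2-SVP in the gas phase.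

The saddle point on this path has a single imaginary frequency of 489i cm-1. The path has a single stage. C7-C2 makes up 49% of the stretching of the two breaking bonds in the imaginary mode, and C6-C2 makes up 51% of the stretching of the two breaking bonds in the imaginary mode.

Next come the two bonds that leave C2. The path starts with C7-C2 measuring 1.53 Å at the reactant end of the path and C6-C2 measuring 1.53 Å. The optimised saddle point has C7-C2 measuring 2.13 Å at the transition state. The forecast of 2.14 Å for C7-C2 is 0.01 Å longer than the calculated value and counts as a hit. The other bond to C2 appears there as C6-C2 measuring 2.12 Å. The forecast of 2.20 Å for C6-C2 is 0.08 Å longer than the calculated value and counts as a hit.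

Bond orders and charges add a second description of the same structure. Charges are IAO charges and bond orders are Wiberg bond orders in the IAO basis, at B3LYP-D3(BJ)/def2-SVP. The two bonds to C2 stand at a bond order of 0.40 for C7-C2 at the transition state and a bond order of 0.40 for C6-C2. The carbon skeleton of the emerging diene has a bond order of 1.41 for C7-C8, a bond order of 1.41 for C3-C6 and a bond order of 1.33 for C8-C3. The departing carbonyl group has a bond order of 2.27 for C2-O1.

Charge can be followed on the three carbons that lose their bonds to one another. The carbonyl position shows C2 with a charge of 0.40 e at the reactant end of the path and C2 with a charge of 0.21 e at the transition state. One methylene end shows C7 with a charge of -0.30 e at the reactant end of the path and C7 with a charge of -0.26 e at the transition state. The other methylene end shows C6 with a charge of -0.30 e at the reactant end of the path and C6 with a charge of -0.27 e at the transition state.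

How far the two bonds have come is the remaining question. Along the path C6-C2 and C7-C2 change together, and at the transition state, C6-C2 and C7-C2 are about equally far along. C7-C2 has covered 58% of the way to its product bond order at the transition state, and C6-C2 has covered 59% of the way to its product bond order. On average the two breaking bonds stand at 59% of their change in bond order. As to where the saddle point lies on the path, the blind forecast that the transition state would be central holds: the saddle point is central.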